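In `Fc1cccc(/[CH:2]=[CH:5]/[CH2:3][B:1]2OCCO2)c1>>Fc1cccc([C@H:2]([CH:5]=[CH2:3])[B:1]2OCCO2)c1`, the bond to be made is B1-C2 and the bond to be broken is B1-C3. The step drawn here, read from left to right, is a 1,3-borotropic shift of an allylboron compound. The reactant `Fc1cccc(/[CH:2]=[CH:5]/[CH2:3][B:1]2OCCO2)c1` is a neutral molecule with no formal charge on any atom. Its boron atom B1 is three-coordinate and bears two oxygen atoms and the methylene carbon C3. The two oxygens are joined by a two-carbon bridge, which places boron in a five-membered ring of boron, two oxygens and two carbons. From C3, a chain of three carbons runs through C5 to C2. C5 and C2 are joined by a double bond, and each of them bears one hydrogen. C2 also carries a benzene ring with a fluorine atom meta to the point of attachment. This aryl ring and C3 stand trans across the double bond as drawn. Between the two sides, boron passes from one end of the three-carbon chain to the other. B1-C3 breaks and B1-C2 forms, while C3-C5 rises to a double bond and C5-C2 drops to a single bond. The five-membered boron ring and the fluorinated aryl group are the same on both sides. In the product `[CH2:3]=[CH:5][C@H:2]([B:1]1OCCO1)c1cccc(F)c1`, the new bond B1-C2 makes C2 a saturated carbon bearing boron, hydrogen, the aryl group and C5. These four substituents are different, so C2 is a stereocentre, drawn as a single configuration. The new double bond C3-C5 ends in a terminal methylene group at C3. The geometries come from B3LYP-D3(BJ)/def2-SVP; the barriers, electronic energies in the gas phase, count from the reactant at its lowest located minimum. This step's barrier reads 44.5 kcal/mol at B3LYP/def2-SVP and 41.9 kcal/mol at B3LYP-D3(BJ)/def2-SVP, a move by -2.6 kcal/mol. Among the 47 steps of its class computed alike the median move is -2.5 kcal/mol; between -3.0 kcal/mol and -1.5 kcal/mol lie eight of ten: this step lies inside that span. In eight of ten or more of these steps the class's median, added to the barrier at B3LYP/def2-SVP, gave the barrier at B3LYP-D3(BJ)/def2-SVP to within 1.0 kcal/mol: on a next step of the class computed alike allow for that much. On this step itself 44.5 kcal/mol with the median added gives 42.0 kcal/mol, 0.1 kcal/mol from the 41.9 kcal/mol at B3LYP-D3(BJ)/def2-SVP: within that allowance.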